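`N#Cc1ccc([C:7]#[N+:2][CH2-:3])cc1.CCC[C:4]#[N:8]`

Two bonds have to form: C7-C4 and C3-N8. As drawn, none breaks. Here is the whole change: `N#Cc1ccc([C:7]#[N+:2][CH2-:3])cc1.CCC[C:4]#[N:8]>>CCC[C:4]1=[N:8][CH2:3][N:2]=[C:7]1c1ccc(C#N)cc1`.

I start with the left partner, `[CH2-:3][N+:2]#[C:7]c1ccc(C#N)cc1`. C7 is triple-bonded to N2, N2 carries the plus charge, and C3 is a methylene end with the minus charge. The aryl ring on C7 carries a further cyano group, drawn alike on both sides. Now the right partner, `CCC[C:4]#[N:8]`. C4 is triple-bonded to N8, and a propyl chain hangs on C4. C4-N8 is drawn triple on the left and double on the right, and so is C7-N2. The product, `CCC[C:4]1=[N:8][CH2:3][N:2]=[C:7]1c1ccc(C#N)cc1`, holds a five-membered ring. In it, N8 is bonded to C3 and C4, and N2 is bonded to C3 and C7. C4 keeps the propyl chain and C7 keeps the aryl ring. As drawn, from left to right, this step is a 1,3-dipolar cycloaddition of a nitrile ylide to a cyano group.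

What is open? How high is the saddle point between these two ends? From which zero do I count it? How far does the number move with the level, and with the medium?

I need an energy now. What follows is electronic energy at ωB97M-V/def2-TZVP on geometries from B3LYP-D3(BJ)/def2-SVP in the gas phase, with each barrier counted from the separated molecules, wherever nothing else is named. The saddle point carries a barrier that comes to 8.6 kcal/mol above the separated molecules, in electronic energy at ωB97M-V/def2-TZVP//B3LYP-D3(BJ)/def2-SVP in the gas phase.

The two partners also form a complex, a minimum of its own at the reactant end of the path. I move my start to that complex. Now I write down a barrier that comes to 16.0 kcal/mol above the complex of the two partners, in electronic energy at ωB97M-V/def2-TZVP//B3LYP-D3(BJ)/def2-SVP in the gas phase. One saddle point, two starts. How far apart do the two zeros lie at the level of the geometry? Counted from the complex of the two partners the barrier in electronic energy at B3LYP-D3(BJ)/def2-SVP in the gas phase is 8.8 kcal/mol higher than counted from the separated molecules. The depth of the complex is no sharp number here: in a double-zeta basis close partners borrow each other's basis functions, and that lowers both the complex and the transition state by a few kcal/mol against the separated molecules.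

Next variable: the level. What does each one give on the same structures? Keeping the structures of the saddle point and of the minima on both sides as B3LYP-D3(BJ)/def2-SVP gave them, the barrier in electronic energy above the separated molecules in the gas phase is 5.8 kcal/mol at B3LYP-D3(BJ)/def2-SVP, 9.9 kcal/mol at M06-2X/def2-TZVP, 6.4 kcal/mol at PBE0-D3(BJ)/def2-TZVP and 8.6 kcal/mol at ωB97M-V/def2-TZVP. Then the shifts, each taken against the level that built the geometry. Going from B3LYP-D3(BJ)/def2-SVP to M06-2X/def2-TZVP//B3LYP-D3(BJ)/def2-SVP, in electronic energy in the gas phase, raises the barrier, counted from the separated molecules, by 4.1 kcal/mol. Going from B3LYP-D3(BJ)/def2-SVP to PBE0-D3(BJ)/def2-TZVP//B3LYP-D3(BJ)/def2-SVP, in electronic energy in the gas phase, moves the barrier, counted from the separated molecules, by 0.6 kcal/mol: the two values count as about the same.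

Solvent comes last, with two solvents and two continuum models for each. I take the first solvent. The barrier, counted from the separated molecules, rises by 2.6 kcal/mol on the way from the gas phase into a conductor-like polarizable continuum model of acetonitrile, at B3LYP-D3(BJ)/def2-SVP, in electronic energy, and the barrier, counted from the separated molecules, rises by 2.7 kcal/mol on the way from the gas phase into the SMD (solvation model based on density) continuum model of acetonitrile, at B3LYP-D3(BJ)/def2-SVP, in electronic energy. I move on to the other solvent. The barrier, counted from the separated molecules, rises by 1.4 kcal/mol on the way from the gas phase into a conductor-like polarizable continuum model of toluene, at B3LYP-D3(BJ)/def2-SVP, in electronic energy, and the barrier, counted from the separated molecules, rises by 1.9 kcal/mol on the way from the gas phase into the SMD (solvation model based on density) continuum model of toluene, at B3LYP-D3(BJ)/def2-SVP, in electronic energy.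

Now to where the step leads. The path has a -51.1 kcal/mol reaction energy between the minima at the two ends of the path, in electronic energy at B3LYP-D3(BJ)/def2-SVP in the gas phase. The step has a -55.2 kcal/mol reaction energy between the minima at the two ends of the path, in electronic energy at ωB97M-V/def2-TZVP//B3LYP-D3(BJ)/def2-SVP in the gas phase.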